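Which bonds have to be made and broken to get from the left side to the right side of `FC(F)(F)[C:5]#[N+:7][O-:2].N#CC[N:3]=[CH2:4]>>N#CC[N:3]1[C:5](C(F)(F)F)=[N:7][O:2][CH2:4]1`?

The step drawn here, read from left to right, is a 1,3-dipolar cycloaddition of a nitrile oxide to an imine.

Two bonds have to be made: C5-N3 and O2-C4. Nothing is broken outright, but multiple bonds at the reacting atoms give up order. On the left stands the nitrile oxide `[O-:2][N+:7]#[C:5]C(F)(F)F`, a chain of three atoms, C5, N7 and O2, with C5 triple-bonded to N7, a formal positive charge on N7 and a formal negative charge on O2. C5 also carries the trifluoromethyl group. Its partner is the imine `[CH2:4]=[N:3]CC#N`, in which N3 is double-bonded to C4. C4 is a methylene end with two hydrogens, and N3 carries a cyanomethyl group, a methylene joined to a cyano group. On the right stands one molecule, `N#CC[N:3]1[CH2:4][O:2][N:7]=[C:5]1C(F)(F)F`, with a ring of five atoms: N3, C5, N7, O2 and C4. In this ring C5-N7 is drawn as a double bond, N3-C4 drops to a single bond, and both formal charges are gone. N3 now has three carbon neighbours: C4, C5 and the methylene of the cyanomethyl group. C4 stands between nitrogen and oxygen, and C5 between two nitrogens.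

All energies are electronic energies in the gas phase; only the level of the energy changes: the geometries are those of B3LYP-D3(BJ)/def2-SVP; a reaction energy is the difference between the separate, relaxed molecules of the two sides. At B3LYP/def2-SVP this step's reaction energy is -36.6 kcal/mol; at B3LYP-D3(BJ)/def2-SVP it is -42.5 kcal/mol, a shift of -5.9 kcal/mol. In this class, with 74 steps counted, the shift has a median of -7.3 kcal/mol, eight of ten from -8.3 kcal/mol to -5.7 kcal/mol; this step is among those counted and lies inside that span. Given a further step of the class, the reaction energy at B3LYP-D3(BJ)/def2-SVP is estimated as the one at B3LYP/def2-SVP less 7.3 kcal/mol, give or take 1.6 kcal/mol, that span's farthest reach from its median; what the margin covers is the shift's spread among the counted steps, not the error of either level. For this step the rule yields -36.6 kcal/mol less 7.3 kcal/mol, that is -43.9 kcal/mol; the calculation at B3LYP-D3(BJ)/def2-SVP has -42.5 kcal/mol; 1.4 kcal/mol apart, inside the margin.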